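The forecaster thought at once of a one-event ring closure across the acrylate double bond. I keep that in mind and read the structures myself before I go on.

The whole change is `[N-:4]=[N+:8]=[O:3].C=CCOC(=O)[CH:1]=[CH2:7]>>C=CCOC(=O)[C@@H:1]1[O:3][N:8]=[N:4][CH2:7]1`. To fix the names, partner A is `[N-:4]=[N+:8]=[O:3]`, which bears O3, N4 and N8, and partner B is `C=CCOC(=O)[CH:1]=[CH2:7]`, which bears C1 and C7. Two bonds form as drawn. O3-C1 is a new bond. N4-C7 is a new bond. The product holds a ring of five atoms, and the ester group stands on a ring carbon next to the ring oxygen. The allyl chain is drawn the same on both sides. I leave it alone.

Now the forecaster's reasoning, step by step. The forecaster judged the three-atom partner a weak one. It reasoned that the gain in stability would come only after the ring has closed. The barrier should therefore be high for an addition of this type. That was the ground for its number.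

Next, the two lengths. The forecaster reasoned that the ester group would pull electron density away and make the terminal carbon the more electrophilic end of the alkene. It thought that the terminal nitrogen would carry the nucleophilic character of its partner, which is probably a mistake, since in nitrous oxide the oxygen is usually the nucleophilic end. On the forecaster's premise, the nitrogen-carbon contact should then be the shorter of the two at the saddle point. The forecaster argued that the ester group would steady developing charge or radical character at the carbon beside it. The oxygen-carbon contact was expected to stay long for that reason.

Finally, the position. The forecaster reasoned that a weak partner and a stabilisation that would arrive only near the end should put the saddle point midway. It expected bond formation that would be substantial and still incomplete.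

That is the forecast. Now I go to the calculation, one item at a time.

Geometry comes first. The reacting atoms form a ring of five atoms at the saddle point, with the ester carbonyl group s-cis to the reacting double bond beside it. I check that it is a true saddle point: the optimised structure has a single imaginary frequency of 487i cm-1. I start with the oxygen end. The computed structure has O3-C1 at 2.11 Å at the transition state. On that distance, the forecast of 2.45 Å for O3-C1 came out 0.34 Å too long. Then the nitrogen end. Here I find N4-C7 at 1.92 Å. The forecast of 2.05 Å for N4-C7 came out 0.13 Å too long, which counts as a hit.

How far have the bonds come? I need a convention before I quote anything: charges are IAO charges and bond orders are Wiberg bond orders in the IAO basis, at B3LYP-D3(BJ)/def2-SVP. With that settled, O3-C1 stands at 34% of its change in bond order at the transition state. For the other bond, N4-C7 stands at 50% of its change in bond order. I also want the mean, and on average the two forming bonds stand at 42% of their change in bond order. As to where the saddle point lies on the path, the blind forecast that the transition state would be central holds: the transition state is central.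

Now the energy. Again a convention: energies are given in electronic energy at ωB97M-V/def2-TZVP//B3LYP-D3(BJ)/def2-SVP in the gas phase, unless something else is named, and a barrier is counted from the separated molecules. I ask what the climb is made of. In the decomposition, the 34.7 kcal/mol of electronic energy to distort partner A, the 8.2 kcal/mol of electronic energy to distort partner B and the electronic interaction energy of -20.7 kcal/mol between them add up to the barrier of 22.2 kcal/mol in electronic energy above the separated molecules at B3LYP-D3(BJ)/def2-SVP in the gas phase. That is the value on the geometry's own level. I move on to the other level, which is the one to be judged. There the calculation gives a barrier of 28.0 kcal/mol in electronic energy above the separated molecules at ωB97M-V/def2-TZVP//B3LYP-D3(BJ)/def2-SVP in the gas phase. For this height, the blind forecast of 27.0 kcal/mol for the barrier in electronic energy above the separated molecules at ωB97M-V/def2-TZVP//B3LYP-D3(BJ)/def2-SVP in the gas phase came out 1.0 kcal/mol too low, which counts as a hit.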